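`C[S:6][O:4][C@@H:5](C)[C:9]#[C:2]c1c(F)c(F)c(F)c(F)c1F`

C2 carries a pentafluorophenyl ring and is joined by a triple bond to C9. C5, the neighbour of C9 on the other side, bears a methyl group, a hydrogen and O4, and O4 is joined to S6, which carries a methyl group of its own. The reaction as drawn is `C[S:6][O:4][C@@H:5](C)[C:9]#[C:2]c1c(F)c(F)c(F)c(F)c1F>>C[S@@:6](=[O:4])[C:2](c1c(F)c(F)c(F)c(F)c1F)=[C:9]=[CH:5]C`. The step drawn here, read from left to right, is a [2,3]-sigmatropic rearrangement of a propargylic sulfenate to an allenyl sulfoxide. In the drawn structures C2-S6 forms and C5-O4 breaks, while O4-S6 rises to a double bond, C9-C5 rises to a double bond and C2-C9 drops to a double bond. C2, C9, C5, O4 and S6 are the five atoms of the ring at the transition state.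

The forecaster reasoned that the sulfenate had no reason to ionize and that a cyclic reorganization of electrons would be the low-energy route. A single stage through one transition state would then be expected. The forecaster argued that a cyclic reorganization should carry C2-S6 and C5-O4 along in concert with neither clearly leading. The forecaster reasoned that trading a weak sulfur-oxygen single bond and a carbon-oxygen bond for a strong sulfoxide bond and a carbon-sulfur bond would make the step strongly downhill. The transition state should therefore resemble the reactant and come early. The forecaster thought the pentafluorophenyl ring on C2 would make that carbon a willing acceptor for the sulfur (probably a mistake, as such a ring tends to make the far alkyne carbon, C9, the electrophilic one), and it reasoned that the methyl group on C5 would loosen C5-O4. The forecaster concluded that the rearrangement would be facile.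

What follows is electronic energy at B3LYP-D3(BJ)/def2-SVP in the gas phase, with each barrier counted from the minimum at the reactant end of the path, wherever nothing else is named. The charges are IAO charges and the bond orders are of Wiberg's kind, in the IAO basis. How many stages does the path have? The blind forecast that the path would run in one stage holds: the path has a single stage. Turning to C2-S6 and C5-O4, the point at 50% of the stretch of the path in which the bonds change has an electronic energy at B3LYP-D3(BJ)/def2-SVP in the gas phase of 21.2 kcal/mol above the minimum at the reactant end of the path, with 2.33 Å for C2-S6 (bond order 0.40), 1.97 Å for C5-O4 (0.39). Where does the transition state lie? 46% of the stretch of the path in which the bonds change lies before the transition state. The blind forecast that the transition state would be early does not hold: early or late is judged here by the bond orders: on average the two forming and breaking bonds have come 50% of their way at the transition state (early under 40%, late over 60%), which makes it central; the place on the way, in per cent of the stretch, is a second measure. How far has each of C5-O4 and C2-S6 come at the transition state? At the transition state, C5-O4 and C2-S6 are about equally far along.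

How high is the barrier? The calculation gives a 23.9 kcal/mol barrier at ωB97M-V/def2-TZVP//B3LYP-D3(BJ)/def2-SVP in the gas phase, in electronic energy, above the minimum at the reactant end of the path. Alongside it stands a 21.3 kcal/mol barrier at B3LYP-D3(BJ)/def2-SVP in the gas phase, in electronic energy, above the minimum at the reactant end of the path. The blind forecast of 17.0 kcal/mol for the barrier in electronic energy above the minimum at the reactant end of the path at B3LYP-D3(BJ)/def2-SVP in the gas phase turned out 4.3 kcal/mol too low.

Do the two bonds change together or one after the other? The blind forecast that the two bonds would change together along the path is left without a verdict here. C2-S6 reaches half of its change at 47% of the stretch of the path in which the bonds change, and C5-O4 reaches half of its change at 45% of that stretch.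

For C2-S6 and C5-O4 further along, the point at 100% of the stretch of the path in which the bonds change has an electronic energy at B3LYP-D3(BJ)/def2-SVP in the gas phase of 12.6 kcal/mol above the minimum at the reactant end of the path, with 1.95 Å for C2-S6 (bond order 0.70), 2.72 Å for C5-O4 (0.05). From the point at 100% of that stretch the energy has 2.4 kcal/mol yet to fall to the minimum at the product end of the path. The step has a reaction energy of 10.2 kcal/mol at B3LYP-D3(BJ)/def2-SVP in the gas phase, in electronic energy, between the minima at the two ends of the path. At this level, the blind forecast of a strongly downhill step put the product too low in energy. The def2-SVP basis is too small for the bonds of oxidised sulfur. On the same geometries the more reliable ωB97M-V/def2-TZVP gives this step a reaction energy of +1.5 kcal/mol. By experiment this kind of rearrangement runs downhill, even where a calculation makes it uphill: in solution, propargylic sulfenates as a rule turn wholly into the allenyl sulfoxides.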